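Let us start with the drawing. Look at this step: `CO[C:5](=O)[CH-:2][N+:3](C)(C)[CH2:8][C:1](Cl)=[CH2:7]>>CO[C:5](=O)[C@H:2]([CH2:7][C:1](Cl)=[CH2:8])[N:3](C)C`. What sits on the reacting atoms? C2 carries a formal negative charge, one hydrogen and the ester group, which is attached through C5. Its neighbour N3 carries a formal positive charge, two methyl groups and the methylene carbon C8. C8 is bonded to C1, and C1 bears the chlorine and a double bond to the methylene end C7.

Now compare the two sides. C7-C2 forms and C8-N3 breaks. C1-C8 rises to a double bond, and C7-C1 drops to a single bond. As drawn, from left to right, this step is a [2,3]-sigmatropic rearrangement of an allylic sulfonium or ammonium ylide.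

What is open? How high is the barrier of this step? Which kind of energy do you quote it in? And from where do you start the count?

Take this convention: unless the sentence names something else, read every energy as electronic energy at ωB97M-V/def2-TZVP on geometries from B3LYP-D3(BJ)/def2-SVP in the gas phase and every barrier as measured from the reactant at its lowest located minimum. Your starting place is the bare electronic energy, where the saddle point has a barrier of 15.8 kcal/mol above the reactant at its lowest located minimum, in electronic energy at ωB97M-V/def2-TZVP//B3LYP-D3(BJ)/def2-SVP in the gas phase.

What happens when you go from one kind of energy to the next? Bring in the zero-point energy and you reach a barrier of 14.3 kcal/mol above the reactant at its lowest located minimum, in electronic energy with zero-point energy at ωB97M-V/def2-TZVP//B3LYP-D3(BJ)/def2-SVP in the gas phase.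

The enthalpy of activation is the enthalpy of the saddle point minus the enthalpy of the reactant. For this step the calculation has a barrier of 14.2 kcal/mol above the reactant at its lowest located minimum, in enthalpy at ωB97M-V/def2-TZVP//B3LYP-D3(BJ)/def2-SVP in the gas phase.

And free energy? With every mode treated as harmonic, you arrive at a barrier of 14.7 kcal/mol above the reactant at its lowest located minimum, in free energy (harmonic, 1 atm) at ωB97M-V/def2-TZVP//B3LYP-D3(BJ)/def2-SVP in the gas phase. Change the treatment of the low modes and the step has a barrier of 14.4 kcal/mol above the reactant at its lowest located minimum, in free energy (low modes after Grimme, 1 atm) at ωB97M-V/def2-TZVP//B3LYP-D3(BJ)/def2-SVP in the gas phase.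

What about the standard state? Take the harmonic free energy to the molar standard state and you read a barrier of 14.7 kcal/mol above the reactant at its lowest located minimum, in free energy (harmonic, 1 M) at ωB97M-V/def2-TZVP//B3LYP-D3(BJ)/def2-SVP in the gas phase. The same standard state with the low modes after Grimme brings you to a barrier of 14.4 kcal/mol above the reactant at its lowest located minimum, in free energy (low modes after Grimme, 1 M) at ωB97M-V/def2-TZVP//B3LYP-D3(BJ)/def2-SVP in the gas phase. Written as a shift at the level of the geometries, going from electronic energy to free energy (low modes after Grimme, 1 M) at B3LYP-D3(BJ)/def2-SVP in the gas phase lowers the barrier, counted from the reactant at its lowest located minimum, by 1.4 kcal/mol.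

Now for the starting point of the count. So far every barrier has started from the reactant at its lowest located minimum. The minimum at the reactant end of the path is a starting point of its own. Back in bare electronic energy, the saddle point has a barrier of 9.8 kcal/mol above the minimum at the reactant end of the path, in electronic energy at ωB97M-V/def2-TZVP//B3LYP-D3(BJ)/def2-SVP in the gas phase.

Where does the step lead?

The step has a reaction energy of -42.3 kcal/mol between the minima at the two ends of the path, in electronic energy at B3LYP-D3(BJ)/def2-SVP in the gas phase.

It also has a reaction energy of -40.3 kcal/mol between the minima at the two ends of the path, in electronic energy at ωB97M-V/def2-TZVP//B3LYP-D3(BJ)/def2-SVP in the gas phase.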